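Which bonds have to be made and broken in `CN(C)c1cc[c:4]([N+:3]#[C-:7])cc1>>CN(C)c1cc[c:4]([C:7]#[N:3])cc1`? C4-C7 forms and C4-N3 breaks. One bond forms and one breaks, and both of them stand at the same ring atom.

Which ring atom is that, and what is it joined to? C4 is a member of a six-membered benzene ring. In the reactant it is bonded to N3, and in the product it is bonded to C7. No other ring atom changes a partner.

What becomes of the two atoms outside the ring? N3 and C7 are joined by a triple bond on both sides of the arrow. In the reactant N3 stands between C4 and C7, and C7 is the terminal atom, so the group on the ring is an isocyano group. In the product C7 stands between C4 and N3, and N3 is the terminal atom, so the group on the ring is a cyano group. The two structures have the same formula and are isomers.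

What do the formal charges look like as drawn? The reactant bears a positive formal charge on N3 and a negative one on C7. The product bears no formal charge on either atom. Both structures are neutral overall.

What stays untouched? The dimethylamino group stands on the ring carbon opposite C4, and its nitrogen carries two methyl groups. No bond of this group changes. The four remaining ring carbons each keep their hydrogen.

How high is the saddle point between these two isomers?

No structure was relaxed in a solvent: each number there rests on single points at the gas-phase geometries and is set against the gas phase; energies are electronic, at B3LYP-D3(BJ)/def2-SVP, the barrier counted from the minimum at the reactant end of the path; 0.5 kcal/mol or less counts as about the same. The calculation finds a barrier of 41.1 kcal/mol in the gas phase for this step.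

Acetonitrile lowers the barrier by 0.4 kcal/mol in the conductor-like model and lowers it by 1.1 kcal/mol in SMD: the first counts as about the same as in the gas phase. Toluene lowers the barrier by 0.1 kcal/mol in the conductor-like model and lowers it by 0.5 kcal/mol in SMD: both count as about the same as in the gas phase. Acetonitrile and toluene leave the barrier about where the other does, 0.3 kcal/mol apart, both in the conductor-like model.

Charges are IAO charges. The labelled atoms are the ring carbon C4, the nitrogen N3 and the carbon C7 of the triple bond, and at them C4-N3 breaks and C4-C7 forms. Signs aside, the labelled atoms bear about as much charge at the transition state as at the reactant end of the path. Take 100 steps computed alike whose labelled atoms bear about as much charge, signs aside, at the transition state: acetonitrile in the conductor-like model lowers the barrier in 51 of them, leaves it about the same in 33 and raises it in 16; this step is among the 33 with about the same barrier; in SMD acetonitrile lowers this step's barrier.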